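Look at the reactant `NC(O)(O)C(O)(O)[CH2:4][NH2:1]` and read off what sits where. C4 is a methylene carbon: it carries the two hydrogens H4a and H4b, the amino nitrogen N1, and one further carbon. That neighbouring carbon bears two hydroxyl groups, and the carbon beyond it bears two hydroxyl groups and a second amino group. Nothing in that part of the chain is redrawn in the products; all the changes lie at C4 and its partners.

What has to happen? Compare with `NC(O)(O)C(O)(O)[C-:4]=[NH2+:1]` and `[H][H]`. Both hydrogens leave the same carbon: C4-H4a breaks, C4-H4b breaks, and H4a-H4b forms, which gives the hydrogen molecule. In the drawing, C4 is left with a formal negative charge and N1 takes a formal positive one, while C4-N1 rises to a double bond. At the saddle point the reacting atoms C4, H4a and H4b form a ring of three atoms.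

Where do the geometries come from? The saddle point and the minima on both sides were optimised at B3LYP-D3(BJ)/def2-SVP; every other level is a single point on those same structures. That leaves you with the questions of the day. How high is the climb for pulling two hydrogens off one carbon? And how does the number move when the level is changed while the structures stay put?

Before any energy, fix the convention: energies are given in electronic energy at B3LYP-D3(BJ)/def2-SVP in the gas phase, unless something else is named, and a barrier is counted from the minimum at the reactant end of the path.

Now the barriers, one functional after another. The calculation gives a barrier of 81.4 kcal/mol in electronic energy above the minimum at the reactant end of the path at B3LYP-D3(BJ)/def2-SVP in the gas phase. With the dispersion term left out it gives a barrier of 81.8 kcal/mol in electronic energy above the minimum at the reactant end of the path at B3LYP/def2-SVP//B3LYP-D3(BJ)/def2-SVP in the gas phase. Next you have a barrier of 90.7 kcal/mol in electronic energy above the minimum at the reactant end of the path at M06-2X/def2-TZVP//B3LYP-D3(BJ)/def2-SVP in the gas phase. The fourth level yields a barrier of 88.1 kcal/mol in electronic energy above the minimum at the reactant end of the path at ωB97M-V/def2-TZVP//B3LYP-D3(BJ)/def2-SVP in the gas phase.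

And where does the path end? At the geometry's own level the calculation gives a reaction energy of 65.8 kcal/mol in electronic energy between the minima at the two ends of the path at B3LYP-D3(BJ)/def2-SVP in the gas phase. Then come a reaction energy of 64.8 kcal/mol in electronic energy between the minima at the two ends of the path at B3LYP/def2-SVP//B3LYP-D3(BJ)/def2-SVP in the gas phase and a reaction energy of 68.6 kcal/mol in electronic energy between the minima at the two ends of the path at M06-2X/def2-TZVP//B3LYP-D3(BJ)/def2-SVP in the gas phase. The remaining level gives a reaction energy of 66.0 kcal/mol in electronic energy between the minima at the two ends of the path at ωB97M-V/def2-TZVP//B3LYP-D3(BJ)/def2-SVP in the gas phase.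

Finally, set each barrier against that of the geometry's own level, in the same order. According to the calculation, going from B3LYP-D3(BJ)/def2-SVP to B3LYP/def2-SVP//B3LYP-D3(BJ)/def2-SVP, in electronic energy in the gas phase, moves the barrier, counted from the minimum at the reactant end of the path, by 0.4 kcal/mol, which counts as about the same. For the next functional, going from B3LYP-D3(BJ)/def2-SVP to M06-2X/def2-TZVP//B3LYP-D3(BJ)/def2-SVP, in electronic energy in the gas phase, raises the barrier, counted from the minimum at the reactant end of the path, by 9.3 kcal/mol. And for the fourth level, going from B3LYP-D3(BJ)/def2-SVP to ωB97M-V/def2-TZVP//B3LYP-D3(BJ)/def2-SVP, in electronic energy in the gas phase, raises the barrier, counted from the minimum at the reactant end of the path, by 6.7 kcal/mol.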